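`[CH3:8][OH:7].C[C:4](C)=[N:9]c1c(F)c(F)c(F)c(F)c1F>>[CH2:8]=[O:7].C[CH:4](C)[NH:9]c1c(F)c(F)c(F)c(F)c1F`

`[CH3:8][OH:7].CC(C)C[N:9]=[C:4](C)C>>[CH2:8]=[O:7].CC(C)C[NH:9][CH:4](C)C`

Read from left to right, both reactions drawn here are of one class: each is an uncatalysed transfer of two hydrogens from an alcohol to an imine.

The pentafluorophenyl member and the isobutyl member share one alcohol, methanol, whose carbon C8 carries H8 and whose oxygen O7 carries H7. They also share the carbon end of the imine: C4 bears two methyl groups and is doubly bonded to N9. The bond changes are the same in both reactions. H8-C8 breaks and H8-C4 forms, which places H8 on the imine carbon. O7-H7 breaks and H7-N9 forms, which places H7 on the imine nitrogen. C8-O7 rises to a double bond, and C4-N9 drops to a single bond.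

The one group that is changed stands on N9, a reacting atom that gains a bond to the former H7. The group is therefore attached directly to the reacting centre, and none of its own bonds form or break. In the pentafluorophenyl member, N9 is attached to a six-membered aromatic carbon ring whose other five ring carbons each carry a fluorine. In the isobutyl member, N9 is attached to a methylene carbon, which is joined to a carbon bearing two methyl groups.

Each reaction gives formaldehyde, made up of C8 and O7 with their remaining hydrogens. Each also gives a secondary amine, in which N9 carries the former H7, the varied group and an isopropyl group built on C4.

The kind of energy and the level stay the same throughout: electronic energy, at B3LYP-D3(BJ)/def2-SVP; for either member a barrier is the height above the separated molecules; both media use one set of geometries, optimised in the gas phase; at 1.0 kcal/mol or less a gap counts as too close to call.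

For the pentafluorophenyl member the barrier in the gas phase is 23.5 kcal/mol, for the isobutyl member it is 17.9 kcal/mol; the gap is 5.6 kcal/mol, and the lower barrier is the isobutyl member's.

The barriers in a conductor-like polarizable continuum model of toluene are 24.3 kcal/mol for the pentafluorophenyl member and 18.5 kcal/mol for the isobutyl member; the isobutyl member's is the lower by 5.8 kcal/mol.

The barriers move by +0.8 kcal/mol for the pentafluorophenyl member and by +0.6 kcal/mol for the isobutyl member between the gas phase and the conductor-like model of toluene; the gap, the isobutyl member's barrier less the pentafluorophenyl member's, goes from -5.6 kcal/mol to -5.8 kcal/mol: a move of 0.2 kcal/mol.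

Taking the counted pairs of the class together, 168 pairs of 156 reactions, a barrier's move has a median size of 0.8 kcal/mol, a gap's move one of 0.2 kcal/mol, and eight of ten gaps move by no more than 0.5 kcal/mol; among the 97 pairs with a called gap in the gas phase the order is the same in the conductor-like model of toluene for 83, the other way round for none and too close to call for 14; this pair is one of those counted.

If a further pair of this class is in question, take the gap in the gas phase as the estimate of the gap in the conductor-like model of toluene, usually to within 0.5 kcal/mol; the barriers themselves move at least twice as far: 0.8 kcal/mol in the median against 0.2 kcal/mol; how true the continuum model is lies outside these numbers.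

This pair's gap moves by 0.2 kcal/mol, within the allowance of 0.5 kcal/mol; the isobutyl member has the lower barrier in the gas phase and in the conductor-like model of toluene alike: the order holds.

How often such an estimate holds was counted on some computed cases of the class; for further cases it may hold less often.

Outside that comparison, on the same geometries, the more reliable ωB97M-V/def2-TZVP gives gas-phase barriers of 34.8 kcal/mol for the pentafluorophenyl member and 28.6 kcal/mol for the isobutyl member.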